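The step `C=[C:5](C)[N:4](N)[CH:6]=[C:3](C)C>>C=[C:5](C)[C:3](C)(C)/[CH:6]=[N:4]/N` forms one bond and breaks one: C5-C3 forms and N4-C5 breaks. The class of this step gathers steps that start from one molecule, drawn from two public data sets and recomputed at one level, in each of which, as here, a carbon-carbon bond forms, a carbon-nitrogen bond breaks, a carbon-nitrogen single bond becomes a double bond and a carbon-carbon double bond becomes a single bond. The sorting looks at the changing bonds and at which of them share an atom, at nothing beyond in the molecule; the members hold up to 10 non-hydrogen atoms. The reactant is a hydrazine whose nitrogen N4 carries an amino group and two alkenyl groups. One alkenyl group is attached through C5, which bears a methyl group and is doubly bonded to a methylene end. The other is attached through C6, which bears one hydrogen and is doubly bonded to C3, and C3 bears two methyl groups. Neither N4 nor C3 bears a hydrogen. Read along the chain, C5, N4, C6 and C3 are linked in that sequence, with C5 and C3 as its two ends. At the saddle point these reacting atoms form a ring of four atoms. In the same step N4-C6 rises to a double bond and C3-C6 drops to a single bond. The product is a hydrazone. C3 is now a quaternary carbon, bearing its two methyl groups, C5 and C6. C6 bears one hydrogen beside its double bond to N4, and N4 bears the amino group. C5 bears C3 where it bore N4, beside its methyl group and methylene end. In this class one molecule passes through the saddle point; its barriers here are measured from the minimum at the reactant end of the path, at B3LYP-D3(BJ)/def2-SVP, gas phase, on that level's own geometries and harmonic frequencies. A barrier with zero-point energy is the electronic barrier plus the change in the energy that vibrations retain at absolute zero. The electronic barrier of this step, 65.6 kcal/mol, becomes 63.1 kcal/mol with zero-point energy: the correction amounts to -2.5 kcal/mol. Over 194 counted steps of the class: a median correction of -2.3 kcal/mol, -3.1 kcal/mol to -1.6 kcal/mol for four in five; this step's correction lies inside that range. The rule to carry over: electronic barrier less 2.3 kcal/mol gives the barrier with zero-point energy, within 0.8 kcal/mol for at least four in five counted steps. 65.6 kcal/mol less 2.3 kcal/mol leaves 63.3 kcal/mol; computed: 63.1 kcal/mol; the gap, 0.2 kcal/mol, lies inside the margin.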